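Two bonds have to break in `O=[C:7]1[CH2:3][C:6](c2ccccc2)=[C:1](C(F)(F)F)[CH2:4][O:5]1>>O=[C:7]=[O:5].FC(F)(F)[C:1]([C:6](c1ccccc1)=[CH2:3])=[CH2:4]`: C3-C7 and C4-O5. As drawn, from left to right, this step is a retro-hetero-Diels-Alder loss of carbon dioxide from a 3,6-dihydro-2-pyranone to a diene. The reactant holds a six-membered ring with an oxygen atom in it. Its carbonyl carbon is C7, the phenyl group stands on C6 and the trifluoromethyl group on C1. C3 lies between C7 and C6, and C4 lies between C1 and O5. Once C3-C7 and C4-O5 are gone, C7 departs with O5 and its carbonyl oxygen as carbon dioxide. The four carbons C3, C6, C1 and C4 remain as a chain. No connection arises between atoms that were apart in the reactant; the drawn structures show the change in the bonds already there. O5-C7 rises to a double bond. C3-C6 rises to a double bond, and so does C1-C4, while C6-C1 drops to a single bond.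

None of this tells how high the saddle point lies. How large is the barrier? From which point on the energy surface is it counted, and does the number depend on that point? What becomes of it on the same geometries at other levels? And where does the step end in energy?

To begin with the convention, the level is ωB97M-V/def2-TZVP//B3LYP-D3(BJ)/def2-SVP in the gas phase and the energies are given in electronic energy, unless something else is named; a barrier is counted from the reactant at its lowest located minimum. For the step as drawn, the calculation finds a barrier in electronic energy above the reactant at its lowest located minimum at ωB97M-V/def2-TZVP//B3LYP-D3(BJ)/def2-SVP in the gas phase that comes to 43.9 kcal/mol. That figure rests on one zero. Only one molecule stands on the left of the arrow, so separated partners play no part and the choice lies among minima of that molecule. The path has a minimum of its own at the reactant end, and a count can start there as well. From that point the calculation arrives at a barrier in electronic energy above the minimum at the reactant end of the path at ωB97M-V/def2-TZVP//B3LYP-D3(BJ)/def2-SVP in the gas phase that comes to 43.5 kcal/mol.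

The next question concerns the level. The geometries stay as they are, and the energy evaluated on them changes from entry to entry. On the geometries optimised at B3LYP-D3(BJ)/def2-SVP, the saddle point's and those of the minima on both sides, the barrier in electronic energy above the reactant at its lowest located minimum in the gas phase comes to 38.0 kcal/mol at B3LYP-D3(BJ)/def2-SVP, 42.1 kcal/mol at ωB97X-D/6-311+G(d,p), 46.0 kcal/mol at ωB97X-D/def2-SVP, 43.3 kcal/mol at ωB97X-D/def2-TZVP and 43.9 kcal/mol at ωB97M-V/def2-TZVP. Each entry can also be set against the level at which the geometries were optimised. Taken against that reference, in electronic energy in the gas phase, the change from B3LYP-D3(BJ)/def2-SVP to ωB97X-D/6-311+G(d,p)//B3LYP-D3(BJ)/def2-SVP raises the barrier, counted from the reactant at its lowest located minimum, by 4.2 kcal/mol. Beside it, in electronic energy in the gas phase, the change from B3LYP-D3(BJ)/def2-SVP to ωB97X-D/def2-SVP//B3LYP-D3(BJ)/def2-SVP raises the barrier, counted from the reactant at its lowest located minimum, by 8.0 kcal/mol. In the third pairing, in electronic energy in the gas phase, the change from B3LYP-D3(BJ)/def2-SVP to ωB97X-D/def2-TZVP//B3LYP-D3(BJ)/def2-SVP raises the barrier, counted from the reactant at its lowest located minimum, by 5.3 kcal/mol.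

At the other end of the path stand `O=C=O` and the diene `C=C(C(=C)C(F)(F)F)c1ccccc1`. The step shows a -2.3 kcal/mol reaction energy in electronic energy between the minima at the two ends of the path at B3LYP-D3(BJ)/def2-SVP in the gas phase. It also shows a -2.1 kcal/mol reaction energy in electronic energy between the minima at the two ends of the path at ωB97M-V/def2-TZVP//B3LYP-D3(BJ)/def2-SVP in the gas phase.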